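What could the forecaster see here, and what could it not? It saw the structures, the bonds that change, the level and the medium. It saw none of the numbers of the calculation, so every length and energy had to be reasoned toward from the drawing alone.

The drawing is this: `FC(F)(F)[C:5]([CH:1]=[C:3]=[O:10])=[O:7].COC[CH:2]=[O:4]>>COC[C@@H:2]1[O:7][C:5](C(F)(F)F)=[CH:1][C:3](=[O:10])[O:4]1`. As drawn, from left to right, this step is a [4+2] cycloaddition of an alpha-oxoketene with a carbonyl compound to a 1,3-dioxin-4-one. Partner A is `[O:10]=[C:3]=[CH:1][C:5](=[O:7])C(F)(F)F`, which bears C1, C3, C5, O7 and O10, and partner B is `COC[CH:2]=[O:4]`, which bears C2 and O4.

What can anyone read off these structures? The product holds a six-membered ring with two oxygens in it. Two bonds form, O7-C2 and C3-O4. C5-C1 rises to a double bond, while O7-C5, C1-C3 and C2-O4 each drop to a single bond. The trifluoromethyl group stands on C5, and the methoxymethyl group stands on C2. None of that tells how long the new bonds are at the transition state, how high the barrier stands, or how far along the path the transition state lies. Those are the things to find out.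

The forecaster reasoned that C3 was the most electrophilic site of partner A. It thought the trifluoromethyl group on C5 would make C3 still more electrophilic and O7 a poor nucleophile. It judged O4 to be the nucleophilic end of partner B. The forecaster expected O4 to bond to C3 first and O7 to reach C2 only later; it pictured C3-O4 as short at the transition state and O7-C2 as still long. The forecaster thought the trifluoromethyl group should keep the electronic barrier low, and it expected the entropy lost on association to add to the free-energy barrier. The forecaster concluded that the transition state would be central overall, since one bond would be advanced and the ring only partly assembled.

Now the calculation, and the geometry comes before any energy. How long is the bond to the ketene carbon? The optimised structure has C3-O4 measuring 2.03 Å at the transition state. The forecast of 1.80 Å for C3-O4 came out 0.23 Å too short. And the bond at the other end of the ring? Then comes O7-C2 measuring 2.30 Å. The forecast of 2.30 Å for O7-C2 came out exactly right, which counts as a hit. What should these distances be set against? The closed ring has C3-O4 measuring 1.38 Å at the product end of the path and O7-C2 measuring 1.44 Å.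

What does it cost to reach the transition state? Energies are given in free energy (low modes after Grimme, 1 M) at ωB97X-D/def2-SVP//B3LYP-D3(BJ)/def2-SVP in the gas phase, unless something else is named, and a barrier is counted from the separated molecules. The calculation gives a barrier of 12.7 kcal/mol in free energy (low modes after Grimme, 1 M) above the separated molecules at ωB97X-D/def2-SVP//B3LYP-D3(BJ)/def2-SVP in the gas phase. The blind forecast of 20.0 kcal/mol for the barrier in free energy (low modes after Grimme, 1 M) above the separated molecules at ωB97X-D/def2-SVP//B3LYP-D3(BJ)/def2-SVP in the gas phase came out 7.3 kcal/mol too high. And the step as a whole? Its balance is a reaction energy in free energy (low modes after Grimme, 1 M) between the separate, relaxed molecules of the two sides at ωB97X-D/def2-SVP//B3LYP-D3(BJ)/def2-SVP in the gas phase that comes to -18.7 kcal/mol.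

What does each partner pay to take on its form at the transition state? Here the electronic distortion energy of partner A at B3LYP-D3(BJ)/def2-SVP in the gas phase, 12.5 kcal/mol, is larger than that of partner B, 2.4 kcal/mol. Against that stands an electronic interaction energy of -18.7 kcal/mol between the two distorted partners at the transition state at B3LYP-D3(BJ)/def2-SVP in the gas phase.

Which pairing of frontier orbitals lies closer? The gap from the HOMO of partner B to the LUMO of partner A at B3LYP-D3(BJ)/def2-SVP, 4.6 eV, is smaller than the gap from the HOMO of partner A to the LUMO of partner B at B3LYP-D3(BJ)/def2-SVP, 6.8 eV.

Does charge pass between the molecules, and how far have the bonds moved? Both questions need their terms: the bond orders are of Wiberg's kind, in the IAO basis and the charges are IAO charges, at B3LYP-D3(BJ)/def2-SVP. Partner B has given up 0.12 e of charge at the transition state, and partner A has taken up 0.12 e of charge at the transition state.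

What remains is the bond orders at the transition state. The two new bonds show a bond order of 0.25 for C3-O4 at the transition state and a bond order of 0.11 for O7-C2. In partner A the calculation has a bond order of 1.65 for O7-C5, a bond order of 1.42 for C1-C3 and a bond order of 1.23 for C5-C1. The aldehyde group of partner B shows a bond order of 1.72 for C2-O4.

How much of the way does that amount to? C3-O4 has made 24% of its change in bond order, and O7-C2 has made 13% of its change in bond order. The two forming bonds have made 18% of their change in bond order on average. The blind forecast that the transition state would be central does not hold: the saddle point is early.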